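Which bonds change when this nitrile oxide meets this nitrile, and what barrier does the step have?

Let us begin with what sits on and next to the reacting atoms in the drawing: `[CH:3]#[N+:5][O-:8].FC(F)(F)[C:6]#[N:9]>>FC(F)(F)[c:6]1[o:8][n:5][cH:3][n:9]1`.

The step drawn here, read from left to right, is a 1,3-dipolar cycloaddition of a nitrile oxide to a nitrile.

Take the nitrile oxide, `[CH:3]#[N+:5][O-:8]`, as a chain of three heavy atoms. C3 carries one hydrogen and has a triple bond to N5. N5 bears the formal plus charge and is joined on its other side to O8, which bears the formal minus charge. The chain has no further group on it. The partner, `FC(F)(F)[C:6]#[N:9]`, has a triple bond between C6 and N9. C6 carries the trifluoromethyl group, three fluorines on one carbon, and N9 is the end of the molecule, with no substituent at all. Neither molecule holds a ring as drawn.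

The ends of the nitrile oxide chain are C3 and O8, and the atoms of the partner's triple bond are C6 and N9. Two new bonds link the molecules: C3-N9 forms, and O8-C6 forms. C3 thus meets the nitrogen of the partner, and O8 meets the carbon that holds the trifluoromethyl group. Both triple bonds change as drawn: C3-N5 drops to a double bond, and N9-C6 drops to a double bond. N5-O8 is drawn single on both sides of the arrow.

The product, `FC(F)(F)[c:6]1[o:8][n:5][cH:3][n:9]1`, is a ring of five atoms through C6, O8, N5, C3 and N9. The formal charges on N5 and O8 are gone from it, C3 keeps its hydrogen, and C6 keeps the trifluoromethyl group.

B3LYP-D3(BJ)/def2-SVP for energies, geometries and harmonic frequencies alike, ideal gases at 298.15 K and 1 atm each; in this class two molecules meet at the saddle point, and barriers count from the separated molecules.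

From electronic to Gibbs free energy a barrier adds three changes: zero-point energy, thermal enthalpy, and entropy times minus the temperature.

The barrier goes from 10.6 kcal/mol in electronic energy to 22.0 kcal/mol in free energy: by +11.4 kcal/mol.

Two molecules become one unit at the saddle point, so free motion turns into vibration: the entropy term alone comes to +11.0 kcal/mol.

In the 56 reactions counted for this class the median correction is +12.7 kcal/mol, four in five from +11.7 kcal/mol to +13.6 kcal/mol; here it lies under that range.

What to try on a further reaction of the class: add 12.7 kcal/mol, allow a margin of 1.0 kcal/mol; at least four cases in five stayed inside that.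

Here: 10.6 kcal/mol plus 12.7 kcal/mol makes 23.3 kcal/mol, against 22.0 kcal/mol computed: 1.3 kcal/mol apart, outside the margin.

How often such an estimate holds was counted on some computed cases of the class; for further cases it may hold less often.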